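`COC(=O)C[C:6]#[C:3][CH2:1][O:7][S@@:4](=O)c1ccccc1`

Notes to self on this sulfinate step, reading the drawing atom by atom. C6 is one end of the alkyne and carries a methylene group, and that methylene holds the methyl ester. The ester group therefore stands one carbon away from C6, and it looks the same on both sides of the arrow. C3 is the other end of the alkyne and has C1 as its neighbour. C1 is a methylene carbon with O7 on it. O7 links C1 to S4, and S4 holds a phenyl ring and a second oxygen, drawn double.

The reaction as drawn: `COC(=O)C[C:6]#[C:3][CH2:1][O:7][S@@:4](=O)c1ccccc1>>COC(=O)C[C:6](=[C:3]=[CH2:1])[S@:4](=O)(c1ccccc1)=[O:7]`.

As drawn, from left to right, this step is a [2,3] rearrangement of a propargyl sulfinate to an allenyl sulfone.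

Going across the arrow, C6-S4 forms and C1-O7 breaks. On the right, C6 is bonded to C3, to S4 and to the methylene that holds the ester. C3 stands in the middle of the allene, and C1 is its terminal methylene carbon. S4 keeps its phenyl ring and now holds C6 and two oxygens, one of them O7. C6-C3 drops from a triple to a double bond, C3-C1 rises to a double bond, and O7-S4 rises to a double bond. C6 and S4 lie at the two ends of the chain that runs through C3, C1 and O7. The reacting atoms at the transition state form a ring of five atoms: C6, C3, C1, O7 and S4.

Two conventions for these notes. By bond order is meant the Wiberg bond order in the IAO basis, by charge the IAO charge. Barriers are counted from the minimum at the reactant end of the path; unless something else is named they are given in electronic energy, in the gas phase, at B3LYP-D3(BJ)/def2-SVP.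

Take the gap between C6 and S4, and the bond C1-O7: 3% into the stretch of the path in which the bonds change, the electronic energy at B3LYP-D3(BJ)/def2-SVP in the gas phase stands at 19.5 kcal/mol above the minimum at the reactant end of the path; C6-S4 is 2.54 Å long (bond order 0.07), C1-O7 is 1.47 Å long (0.90).

How high is the barrier for the whole step? The calculation gives a barrier of 29.9 kcal/mol at B3LYP-D3(BJ)/def2-SVP in the gas phase, in electronic energy, above the minimum at the reactant end of the path. Beside it stands a barrier of 25.3 kcal/mol at ωB97M-V/def2-TZVP//B3LYP-D3(BJ)/def2-SVP in the gas phase, in electronic energy, above the minimum at the reactant end of the path.

Where does the transition state lie? The two forming and breaking bonds have made 53% of their change in bond order at the transition state, on average: by that measure (under 40% early, over 60% late) it is central; where it lies on the way, in per cent of the stretch, is another measure. 46% of the stretch of the path in which the bonds change lies before the transition state.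

At that place the atoms to look at are again C6, S4, C1 and O7: 46% into the stretch of the path in which the bonds change, the electronic energy at B3LYP-D3(BJ)/def2-SVP in the gas phase stands at 29.9 kcal/mol above the minimum at the reactant end of the path; C6-S4 is 1.97 Å long (bond order 0.57), C1-O7 is 1.62 Å long (0.68).

The path goes on beyond the point at 46% of that stretch: the energy there is still 33.7 kcal/mol above the minimum at the product end of the path. The step has a reaction energy of -3.8 kcal/mol at B3LYP-D3(BJ)/def2-SVP in the gas phase, in electronic energy, between the minima at the two ends of the path.

Do C6-S4 and C1-O7 change together or one after the other? Along the path C6-S4 changes before C1-O7. In numbers, C6-S4 has made half of its change by 32% of the stretch of the path in which the bonds change, and C1-O7 has made half of its change by 57% of that stretch.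

Which of the two bonds has come further at the transition state? At the transition state, C6-S4 is further along than C1-O7. Along the path the bonds change in one stage. The def2-SVP basis is too small for the bonds of oxidised sulfur. B3LYP-D3(BJ)/def2-SVP puts this step's reaction energy too high: on the same geometries ωB97M-V/def2-TZVP gives -15.6 kcal/mol.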